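`c1c[cH:11][c:10](-[c:9]2[c:1]([n:8]c([s:3]2)C(C)C)[C:4]([O:7]CC)=O)[c:2]2[cH:6]cncc12`

This molecule is built from a five-membered aromatic ring holding S3 and N8 and an isoquinoline, joined by a single bond from C9 to C10. An ethyl ester hangs from C1 through C4, and the ring carbon between N8 and S3 carries an isopropyl group.

`c1c[cH:11][c:10](-[c:9]2[c:1]([n:8]c([s:3]2)C(C)C)[C:4]([O:7]CC)=O)[c:2]2[cH:6]cncc12`

The part that moves is the C9-C10 bond. The motion is the passage of two linked aromatic rings through one plane. Next to the axis, C2 belongs to a fused ring, C11 bears a hydrogen, C1 bears an acyl carbon and S3 is bare. Behind both energies and geometries stands OrbMol v2, which is a neural network potential.

The forecaster read the axis as an aryl group on the crowded alpha position of a naphthalene, with H6 reaching in from the peri region on the fused side and only the ordinary ortho hydrogen H11 on the other. On the five-membered ring, the ester on C1 was taken as the main bulky group beside C9. At the start the rings were judged to sit far from coplanar, pushed apart by the peri hydrogen and the ester, although some conjugation and the wide exterior angles of a five-membered ring were thought to hold them short of a full right angle. The flat form specified for the passage was judged the better of the possible ones, as it paired the ester with H11 and the bare sulfur with the peri hydrogen. Even so, the forecaster pictured the ester rotating out of the ring plane to present its flat face to H11, with C4 bending away, while S3 met H6 on a long carbon-sulfur bond, tolerable for a soft atom yet still strained by sulfur's size. Splayed angles at C9 and C10 and a slight buckling of the rings were anticipated as further relief. The ester's lost conjugation at the barrier was counted as a little extra cost, and on all of this the forecaster settled on a figure for the climb.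

Now for the calculation. At the saddle point C1 faces C11 and S3 faces C2. At the saddle point the dihedral angle C1-C9-C10-C2 comes to 179°. The twist of one ring against the other is about 65° in the first minimum, 1° at the transition state and about 75° in the second minimum. For the twist at the start the forecast stood at 66°, about 1° too wide. The potential was built to copy ωB97M-V with def2-TZVPD. On the edge where C1 faces C11, the closest contact at the transition state is C4···H11 at 2.17 Å, and on the edge where S3 faces C2, the closest contact at the saddle point is S3···H6 at 2.30 Å. In the first minimum the angle S3-C9-C10 is 121°, at the transition state 125°, in the second minimum 121°. C9-C10 reads 1.49 Å at the saddle point, against 1.48 Å in the first minimum and 1.48 Å in the second minimum. A turn about C4-C1 comes with the motion.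

Barriers start from the starting form, as gas-phase electronic energy. The molecule makes a climb of 11.1 kcal/mol to the saddle point. The path was followed from a single initial conformer. For the barrier the forecast was 12.0 kcal/mol, 0.9 kcal/mol too high. End minus start is 0.4 kcal/mol, too little to call one the lower. Only this passage was computed, not the one that brings C1 past C2.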